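Which bonds have to be made and broken in `[CH:4]#[N+:1][O-:8].FC(F)(F)/[N:3]=[CH:2]/c1ccccc1>>FC(F)(F)[N:3]1[CH:4]=[N:1][O:8][C@H:2]1c1ccccc1`, and what does the barrier of this step come to?

The bonds to make are C4-N3 and O8-C2, and no bond breaks outright. As drawn, from left to right, this step is a 1,3-dipolar cycloaddition of a nitrile oxide to an imine.

Let us go through the two molecules patiently. The one on the left is a chain of three heavy atoms: C4, N1 and O8. C4 carries one hydrogen and is joined to N1 by a triple bond. N1 bears a formal positive charge. O8 is bonded to N1 alone and bears a formal negative charge. The two ends of this chain, C4 and O8, are the atoms that take up the new bonds.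

The molecule on the right has a double bond between N3 and C2. N3 carries a trifluoromethyl group, and C2 carries one hydrogen and a phenyl ring.

Now pair the atoms up. C4 bonds to N3, the nitrogen of the imine, and O8 bonds to C2, its carbon. C4-N1 drops to a double bond, and N3-C2 drops to a single bond. At the saddle point the reacting atoms C4, N1, O8, C2 and N3 form a ring of five atoms.

The product holds a new ring of five atoms, closed by C4-N3 and O8-C2. In it N3 has three single bonds, one of them to the trifluoromethyl group. C4 has its hydrogen and a double bond to N1. C2 bears hydrogen, phenyl and O8 and is drawn as a stereocentre. The formal charges are gone.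

The geometries come from B3LYP-D3(BJ)/def2-SVP; the barriers, electronic energies in the gas phase, count from the separated molecules. This step's barrier is 9.5 kcal/mol at B3LYP-D3(BJ)/def2-SVP and 13.4 kcal/mol at ωB97M-V/def2-TZVP: it moves by +3.9 kcal/mol. That move has a median of +4.3 kcal/mol in its class (57 steps computed alike) and runs from +3.4 kcal/mol to +5.4 kcal/mol in eight of ten: this step lies inside that span. What to allow for on a next step of this class computed alike: 1.1 kcal/mol around the barrier at B3LYP-D3(BJ)/def2-SVP with the class's median added, as in eight of ten or more of these steps. For this step the sum is 13.8 kcal/mol and the barrier at ωB97M-V/def2-TZVP 13.4 kcal/mol: 0.4 kcal/mol apart, within the allowance; with nothing added the two barriers lie 3.9 kcal/mol apart; this step is one of the 57 steps counted.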